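Which groups stand on or next to the labelled atoms can be read from the reaction as drawn: `C/[N+:1]([CH2-:2])=[CH:6]\C#N.CO[CH:7]=[CH2:9]>>CO[C@@H:7]1[CH2:2][N:1](C)[C@@H:6](C#N)[CH2:9]1`.

As drawn, from left to right, this step is a 1,3-dipolar cycloaddition of an azomethine ylide to an alkene.

What are the two molecules on the left? The ylide `[CH2-:2]/[N+:1](C)=[CH:6]/C#N` has a methyl group on N1, which bears the formal positive charge and is double-bonded to C6. C6 holds a hydrogen and the cyano group, while C2 is a methylene end with the formal negative charge. The alkene `[CH2:9]=[CH:7]OC` has a methoxy group on C7, and C9 is its unsubstituted methylene end.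

What stands on the right? The product `CO[C@H:7]1[CH2:9][C@H:6](C#N)[N:1](C)[CH2:2]1` is a single molecule, a saturated five-membered ring that runs C7, C2, N1, C6, C9 and has no formal charges. C6 and C7 are stereocentres in it.

Which bonds are new, and which are gone? Two bonds form: C6-C9 joins the cyano-bearing carbon to the methylene end of the alkene, and C2-C7 joins the methylene end of the ylide to the methoxy-bearing carbon. C9-C7 drops to a single bond. The carbon-nitrogen double bond of the ylide is gone as well: nitrogen and the cyano-bearing carbon are singly bonded in the product.

All energies are electronic energies in the gas phase; only the level of the energy changes: the geometries are those of B3LYP-D3(BJ)/def2-SVP; reaction energies are differences between the separate, relaxed molecules of the two sides.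

This step's reaction energy reads -56.5 kcal/mol at M06-2X/def2-TZVP and -61.3 kcal/mol at ωB97M-V/def2-TZVP: the reaction energy shifts by -4.8 kcal/mol.

Among the 449 steps counted for this class, the shift has its median at -4.5 kcal/mol; -5.3 kcal/mol to -3.6 kcal/mol holds eight of ten; among those counted, this step lies inside that span.

On a further step of the class, the class's rule gives its reaction energy at ωB97M-V/def2-TZVP as the one at M06-2X/def2-TZVP less 4.5 kcal/mol, allowing 0.9 kcal/mol, that span's farthest reach from its median; such a margin covers the move from one level to the other and says nothing of the error left at the second.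

Applied to this step, the rule turns -56.5 kcal/mol into -61.0 kcal/mol (less 4.5 kcal/mol); the value computed at ωB97M-V/def2-TZVP is -61.3 kcal/mol; the difference, 0.3 kcal/mol, is inside the margin.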